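`CO[B:6](OC)[C@H:5]1[CH:8]=[CH:2][CH:3]=[C:9]1c1ccncc1>>CO[B:6](OC)[C@@:9]1(c2ccncc2)[CH:5]=[CH:8][CH:2]=[CH:3]1`

`CO[B:6](OC)[C@H:5]1[CH:8]=[CH:2][CH:3]=[C:9]1C(F)F>>CO[B:6](OC)[C@@:9]1(C(F)F)[CH:5]=[CH:8][CH:2]=[CH:3]1`

The two reactions drawn here belong to one class: read from left to right, each is a [1,5]-sigmatropic shift of a boryl group around a cyclopentadiene ring.

The single change between the two structures is the group on C9: the 4-pyridyl member carries a 4-pyridyl ring there, the difluoromethyl member a difluoromethyl group. Everything else in the two reactants is drawn alike. Each is a cyclopentadiene whose five ring atoms run C5, C8, C2, C3, C9 and back to C5. C5 is the saturated ring carbon: it holds one hydrogen and the boron atom B6, and B6 in turn bears two methoxy groups. The drawn ring double bonds are C2-C8 and C9-C3. The 4-pyridyl ring is six-membered, has one nitrogen, and is joined to C9 through the carbon opposite that nitrogen. The difluoromethyl group is a single carbon bearing two fluorines and a hydrogen, joined to C9 through that carbon.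

In both members B6-C9 forms and B6-C5 breaks. Around the ring, C5-C8 rises to a double bond and C3-C2 rises to a double bond, while C9-C3 drops to a single bond and C2-C8 drops to a single bond. The changed group stands directly on C9, an atom that gains a bond, and C9 is the ring neighbour of C5, the atom that loses one. Each product is again a cyclopentadiene, now with C9 as the saturated ring carbon: C9 holds B6 and the changed group, and C5 keeps its hydrogen as a doubly bonded ring carbon.

The barriers are given in electronic energy, all of them at B3LYP-D3(BJ)/def2-SVP; a gap is called only where it is larger than 1.0 kcal/mol; for either member a barrier is the height above the reactant at its lowest located minimum; the energies in both media rest on the geometries optimised in the gas phase.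

In the gas phase one finds a barrier of 21.9 kcal/mol for the 4-pyridyl member and of 20.5 kcal/mol for the difluoromethyl member; the gap is 1.4 kcal/mol, and the lower barrier is the difluoromethyl member's.

The 4-pyridyl member's barrier stands at 21.5 kcal/mol and the difluoromethyl member's at 20.1 kcal/mol in a conductor-like polarizable continuum model of toluene; the difluoromethyl member's is the lower by 1.4 kcal/mol.

Between the gas phase and the conductor-like model of toluene the two barriers move by -0.4 kcal/mol (the 4-pyridyl member) and -0.4 kcal/mol (the difluoromethyl member); the gap, the difluoromethyl member's barrier less the 4-pyridyl member's, stays at -1.4 kcal/mol: unchanged to the tenth.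

Over 71 counted pairs, made of 53 reactions of this class, by size, the median move is 0.1 kcal/mol for a barrier and 0.1 kcal/mol for a gap, and eight gaps of ten move by 0.4 kcal/mol or less; among the 45 pairs with a called gap in the gas phase the order is the same in the conductor-like model of toluene for 42, the other way round for none and too close to call for 3; this pair is one of those counted.

If a further pair of this class is in question, the gap in the conductor-like model of toluene is usually found within 0.4 kcal/mol of the gap in the gas phase; a single barrier moves no further here than a gap: 0.1 kcal/mol in the median against 0.1 kcal/mol; what is counted is what the change of medium does to a pair's gap, not the error of the continuum model.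

This pair's own move of the gap, 0.0 kcal/mol, lies within the 0.4 kcal/mol that covers eight cases of ten; the pair's order holds: the difluoromethyl member has the lower barrier in the gas phase and in the conductor-like model of toluene.

How often such an estimate holds was counted on some computed cases of the class; for further cases it may hold less often.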